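The partners in `O=[C:6]=[CH:7]Br.COC[CH:2]=[O:9]>>COC[C@H:2]1[C@@H:7](Br)[C:6](=O)[O:9]1` each carry one substituent at a reacting carbon. In the ketene `O=[C:6]=[CH:7]Br`, the terminal carbon C7 bears a bromine and a hydrogen, while the central carbon C6 is doubly bonded both to C7 and to the terminal oxygen. In the aldehyde `COC[CH:2]=[O:9]`, C2 bears a hydrogen and a methoxymethyl group, and O9 is the carbonyl oxygen, doubly bonded to C2. The methylene of that group stands directly on C2, and its ether oxygen lies two bonds from C2, so this oxygen takes part in none of the bond changes. Each partner thus brings a doubly bonded pair of atoms: C6 and C7 in one, C2 and O9 in the other. The labels show how the pairs join: C7 meets C2, and C6 meets O9. Two bonds form. The product `COC[C@@H:2]1[O:9][C:6](=O)[C@@H:7]1Br` is a lactone whose ring holds four atoms, three carbons and one oxygen. C7-C2 forms between the two carbons that bear the substituents, and C6-O9 forms as the ring's ester link. The terminal oxygen stays on C6 as the lactone's carbonyl oxygen, the bromine stays on C7, and the methoxymethyl group stays on C2, the ring carbon bonded to O9. C2 and C7 each end with four different substituents, so the product has two stereocentres, both drawn with a defined configuration, whereas the reactants have none. What remains is the height of the barrier of this step.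

Energies are electronic, at B3LYP-D3(BJ)/def2-SVP; the barrier is counted from the complex of the two partners; each number in a solvent rests on single points at the gas-phase geometries and is set against the gas phase; 0.5 kcal/mol or less counts as about the same. The calculation gives this step a barrier of 20.3 kcal/mol in the gas phase. The bromine on C7 and the methoxymethyl group on C2 end up on adjacent ring carbons of the lactone. Acetonitrile lowers the barrier by 0.7 kcal/mol in the conductor-like model and lowers it by 1.4 kcal/mol in SMD. Toluene lowers the barrier by 0.3 kcal/mol in the conductor-like model and lowers it by 0.8 kcal/mol in SMD: the first counts as about the same as in the gas phase. In the conductor-like model the barrier comes out about the same in acetonitrile and in toluene: 0.4 kcal/mol apart. Charges are IAO charges. The labelled atoms are C6, the central ketene carbon; C7, the ketene carbon bearing the bromine; C2, the aldehyde carbon bearing the methoxymethyl group; and O9, the aldehyde oxygen: C7-C2 and C6-O9 form, while C7-C6 and C2-O9 each drop to a single bond. At the transition state the labelled atoms bear about as much charge, signs aside, as at the reactant end of the path. Of every 100 steps computed alike whose labelled atoms bear about as much charge, signs aside, at the transition state, acetonitrile in the conductor-like model lowers the barrier in 51, leaves it about the same in 33 and raises it in 16: this step is one of the 51 with the lower barrier; in SMD acetonitrile lowers this step's barrier.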